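`CC(=O)N[CH2:3][CH2:4][N+:2](C)(C)[O-:8]>>CC(=O)N[CH:3]=[CH2:4].C[N:2](C)[OH:8]`

`CC(C)C[CH2:3][CH2:4][N+:2](C)(C)[O-:8]>>CC(C)C[CH:3]=[CH2:4].C[N:2](C)[OH:8]`

Read from left to right, both reactions drawn here are of one class: each is a Cope elimination.

The single change between the two structures is the group on C3: the acetamido member has an acetamido group there, bound through its amide nitrogen, and the isobutyl member has an isobutyl group, bound through its methylene carbon. The rest of the two reactants is identical. Each is an amine oxide: N2 carries two methyl groups, the formal positive charge and O8, which bears the formal negative charge, and its fourth bond goes to the methylene carbon C4. C4 is bonded to C3, and C3 carries H3 beside the varied group. In both reactions H3 passes from C3 to O8: the H3-O8 bond forms, the H3-C3 bond breaks, the C4-N2 bond breaks as well, and C3-C4 rises to a double bond. The varied group stands directly on a reacting atom, the carbon from which H3 departs. Both reactions give dimethylhydroxylamine, in which O8 carries the former H3 and N2 is a neutral amine nitrogen. The second product is an alkene with its double bond between C3 and C4: an enamide with the acetamido group on C3 from the acetamido member, and a terminal alkene with the isobutyl group on C3 from the isobutyl member.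

For either member a barrier is the height above the reactant at its lowest located minimum; no lower barrier is named where the two lie within 1.0 kcal/mol; both kinds of energy are computed on one set of geometries, optimised at B3LYP-D3(BJ)/def2-SVP, with the harmonic frequencies from there; the numbers compared are barriers at B3LYP-D3(BJ)/def2-SVP in the gas phase; 298.15 K and 1 atm, ideal gas, are the conditions of the free energies.

In electronic energy one finds a barrier of 25.1 kcal/mol for the acetamido member and of 18.9 kcal/mol for the isobutyl member; between the two lies a gap of 6.2 kcal/mol, the isobutyl member being the lower.

The acetamido member comes to a barrier of 21.8 kcal/mol in free energy, the isobutyl member to one of 14.9 kcal/mol, a gap of 6.9 kcal/mol with the isobutyl member as the lower.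

The acetamido member's barrier moves by -3.3 kcal/mol from electronic energy to free energy, the isobutyl member's by -4.0 kcal/mol; taken as the isobutyl member's barrier less the acetamido member's, the gap is -6.2 kcal/mol in electronic energy and -6.9 kcal/mol in free energy, a move of 0.7 kcal/mol.

Taking the counted pairs of the class together, 65 pairs of 82 reactions, barriers move by 4.5 kcal/mol in the median, gaps by 0.9 kcal/mol, each taken without its sign; in eight of ten pairs the gap moves by 1.5 kcal/mol at most; 57 of the pairs have a gap that is called in electronic energy: in free energy the order is kept in 46 of these, turned round in none and too close to call in 11; this pair is one of those counted.

With a further pair of the class in view, carry the gap over from electronic energy to free energy unchanged and allow 1.5 kcal/mol, which covers eight cases of ten; against a gap's 0.9 kcal/mol, a barrier's own median move is 4.5 kcal/mol: twice as much or more; what is counted is what the change of the kind of energy does to a pair's gap, not the error of the harmonic treatment.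

With 0.7 kcal/mol, the move of this pair's gap lies within the allowance of 1.5 kcal/mol; the pair's order holds: the isobutyl member has the lower barrier in electronic energy and in free energy.

How often such an estimate holds was counted on some computed cases of the class; for further cases it may hold less often.

On the same geometries the more reliable ωB97M-V/def2-TZVP gives electronic barriers of 32.9 kcal/mol for the acetamido member and 28.8 kcal/mol for the isobutyl member.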